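`C[S@@:5](=[O:2])[S:1][CH2:8]c1cccc(F)c1`

The bonds change in a ring of five atoms at the saddle point, O2, S5, S1, C8 and H8, and the step as drawn is `C[S@@:5](=[O:2])[S:1][CH2:8]c1cccc(F)c1>>C[S:5][OH:2].Fc1cccc([CH:8]=[S:1])c1`.

Reading the left side: S5 carries the methyl group, is double-bonded to O2 and single-bonded to S1. S1 is joined to C8, a methylene carbon on an aryl ring with fluorine meta to it, and H8 is one of the two hydrogens on C8. On the right there are two molecules. In one, O2 carries the former H8 and stays on S5, which keeps its methyl group. In the other, S1 is double-bonded to C8, and the aryl ring is untouched. Comparing the sides: H8-O2 forms, H8-C8 breaks and S1-S5 breaks. C8-S1 rises to a double bond and S5-O2 drops to a single bond.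

The step drawn here, read from left to right, is a syn elimination of a thiosulfinate over five centres, giving a thiocarbonyl compound and a sulfenic acid.

The saddle point and the minima on both sides were optimised at B3LYP-D3(BJ)/def2-SVP; PBE0-D3(BJ)/def2-SVP and ωB97X-D/def2-SVP are single points on those structures. How high does this saddle point stand above the reactant at each level, and how far apart are the values? What does each level give for the reaction energy?

Unless something else is named, an energy here is an electronic energy at B3LYP-D3(BJ)/def2-SVP in the gas phase and a barrier is counted from the reactant at its lowest located minimum. For this saddle point, the geometry's own level has a barrier of 15.3 kcal/mol at B3LYP-D3(BJ)/def2-SVP in the gas phase, in electronic energy, above the reactant at its lowest located minimum. The first single point comes to a barrier of 15.1 kcal/mol at PBE0-D3(BJ)/def2-SVP//B3LYP-D3(BJ)/def2-SVP in the gas phase, in electronic energy, above the reactant at its lowest located minimum. The second comes to a barrier of 18.8 kcal/mol at ωB97X-D/def2-SVP//B3LYP-D3(BJ)/def2-SVP in the gas phase, in electronic energy, above the reactant at its lowest located minimum.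

Now the two products set against the reactant, with the levels in the same order. The step as drawn carries a 13.3 kcal/mol reaction energy at B3LYP-D3(BJ)/def2-SVP in the gas phase, in electronic energy, between the separate, relaxed molecules of the two sides. Next comes a 16.1 kcal/mol reaction energy at PBE0-D3(BJ)/def2-SVP//B3LYP-D3(BJ)/def2-SVP in the gas phase, in electronic energy, between the separate, relaxed molecules of the two sides. Then comes an 11.4 kcal/mol reaction energy at ωB97X-D/def2-SVP//B3LYP-D3(BJ)/def2-SVP in the gas phase, in electronic energy, between the separate, relaxed molecules of the two sides.

Back to the saddle point: how far does each single point stand from the geometry's own level? Set against B3LYP-D3(BJ)/def2-SVP, PBE0-D3(BJ)/def2-SVP//B3LYP-D3(BJ)/def2-SVP moves the barrier, counted from the reactant at its lowest located minimum, by 0.2 kcal/mol: the two values count as about the same; both barriers are in electronic energy in the gas phase. For the other single point, set against B3LYP-D3(BJ)/def2-SVP, ωB97X-D/def2-SVP//B3LYP-D3(BJ)/def2-SVP raises the barrier, counted from the reactant at its lowest located minimum, by 3.5 kcal/mol; both barriers are in electronic energy in the gas phase. Outside that comparison, ωB97M-V/def2-TZVP, which benchmarks usually find more accurate, gives this step a barrier of 25.8 kcal/mol and a reaction energy of +19.2 kcal/mol on the same geometries.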